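Bonds to make and break, by atom label, straight off the drawing: `C=[C:6]1[O:4][CH2:8]O[N:9]1C>>C[N:9]1O[CH2:8]1.C=[C:6]=[O:4]`. The steps of one class all share one pattern of changing bonds between the same elements; in this step a carbon-nitrogen bond forms, a carbon-nitrogen bond breaks, a carbon-oxygen bond breaks and a carbon-oxygen single bond becomes a double bond; the members are steps that start from one molecule, taken from two public data sets and computed anew. Membership goes by the changing bonds and by which of them share an atom, not by what else the molecule bears; the largest member has 10 non-hydrogen atoms.

The starting molecule `C=[C:6]1[O:4][CH2:8]O[N:9]1C` is a five-membered ring of C6, O4, C8, N9 and one unlabelled oxygen, which links C8 to N9. C6 is bonded to O4 and N9 and carries an exocyclic methylene through a carbon-carbon double bond. O4 joins C6 to C8. C8 is a ring methylene with an oxygen on each side, O4 and the unlabelled one. N9 carries a methyl group and is bonded to C6 and to the unlabelled oxygen. C8-N9 forms between two ring atoms that have the unlabelled oxygen between them. C8-O4 and N9-C6 break, both of them ring bonds. C6-O4 rises to a double bond. At the saddle point the reacting atoms C6, O4, C8 and N9 form a ring of four atoms. What is new on the product side: `C[N:9]1[CH2:8]O1` has a three-membered ring of C8, N9 and the unlabelled oxygen, and in `C=[C:6]=[O:4]` C6 bears two double bonds, one to its methylene carbon and one to O4, which is now terminal.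

Gas phase, electronic energies, barriers from the minimum at the reactant end of the path; the geometries come from B3LYP-D3(BJ)/def2-SVP. This step's barrier is 72.6 kcal/mol at M06-2X/def2-TZVP and 71.0 kcal/mol at ωB97M-V/def2-TZVP: it moves by -1.6 kcal/mol. The 128 steps of its class computed alike show -2.5 kcal/mol in the median for that change, eight of ten between -3.8 kcal/mol and -1.5 kcal/mol: this step lies inside that span. Add the class's median to a barrier at M06-2X/def2-TZVP: in eight of ten or more of these steps the sum lay within 1.3 kcal/mol of the barrier at ωB97M-V/def2-TZVP; on a next step of the class allow for as much. With nothing added this step's barriers at M06-2X/def2-TZVP and at ωB97M-V/def2-TZVP lie 1.6 kcal/mol apart; once the median is added the distance is 0.9 kcal/mol (the sum: 70.1 kcal/mol): within the allowance. This step is itself among the 128 steps counted.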